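How does this ketone turn into a three-membered ring holding oxygen, and what does the path look like on the way there?

Let us go slowly and start with what the drawing itself tells you. Here is the reaction: `C=C[C:5](=[O:1])[CH:9](N)[C:2](C)(C)C>>C=C[C:5]1([C:2](C)(C)C)[O:1][CH:9]1N`. On the left, C5 is the carbonyl carbon, doubly bonded to O1, and it carries a vinyl group. Next to it stands C9, which bears an amino group and one hydrogen. C9 also carries a tert-butyl group through that group's central carbon, C2, and C2 has three methyl groups on it. On the right, C2 sits on C5, beside the vinyl group. O1 is bonded to both C5 and C9, so C5, O1 and C9 make a three-membered ring. The amino group and the hydrogen stay on C9.

Now compare the two sides bond by bond. C2-C5 forms and C9-O1 forms, so two bonds are new. C2-C9 breaks. C5-O1 drops to a single bond. At the transition state the reacting atoms form a ring of four atoms.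

What might one think from the structures alone? One would expect the step to be strongly uphill, since a carbonyl double bond would be traded for a three-membered ring. The forecaster reasoned that the transition state should then be late, with the ring largely formed and C2 already close to C5. The forecaster assumed that no acid, base or solvent would assist, and that the barrier would have to pay for the new ring. The forecaster reasoned that the loosening of C2-C9 should come first, because that would leave C9 short of electrons and draw O1 in. The forecaster concluded that C9-O1 would form later on the same continuous path, through one transition state and no intermediate.

With that in mind, we can follow the path from the reactant end. Two conventions come with the numbers. The level is B3LYP-D3(BJ)/def2-SVP in the gas phase and the energies are given in electronic energy, unless something else is named; a barrier is counted from the minimum at the reactant end of the path. Bond orders are Wiberg bond orders in the IAO basis.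

Keep your eye on three bonds: C2-C5, C9-O1 and C2-C9. Near the start of the stretch, look at the distances around C2 and O1. At 2% of the stretch of the path in which the bonds change the electronic energy at B3LYP-D3(BJ)/def2-SVP in the gas phase is 22.1 kcal/mol above the minimum at the reactant end of the path, with C2-C5 at 2.42 Å (bond order 0.04), C9-O1 at 2.34 Å (0.07), C2-C9 at 1.77 Å (0.80).

Now move on up the climb and look again at C2 with its two carbon neighbours, and at O1 with C9. At 49% of that stretch the energy is 55.0 kcal/mol, with C2-C5 at 2.02 Å (bond order 0.41), C9-O1 at 2.31 Å (0.14), C2-C9 at 2.49 Å (0.19). At 49% of that stretch the path is not yet at its end: the energy there lies 39.1 kcal/mol above the minimum at the product end of the path. The calculation gives a reaction energy in electronic energy between the minima at the two ends of the path at B3LYP-D3(BJ)/def2-SVP in the gas phase that comes to 15.9 kcal/mol.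

Where, then, is the summit of this path, and how high is it? The transition state lies at 54% of the stretch of the path in which the bonds change. The summit carries a barrier of 56.3 kcal/mol in electronic energy above the minimum at the reactant end of the path at B3LYP-D3(BJ)/def2-SVP in the gas phase. Beside it stands a barrier of 57.6 kcal/mol in electronic energy above the minimum at the reactant end of the path at ωB97M-V/def2-TZVP//B3LYP-D3(BJ)/def2-SVP in the gas phase. The blind forecast of 50.0 kcal/mol for the barrier in electronic energy above the minimum at the reactant end of the path at B3LYP-D3(BJ)/def2-SVP in the gas phase lies 6.3 kcal/mol under the calculated value.

Turning to where that summit sits on the path, the blind forecast that the transition state would be late does not hold: judged by how far the bond changes have come, the transition state is central. At the transition state itself, C2-C9 is further along than C2-C5 at the transition state, and C2-C5 is further along than C9-O1 at the transition state.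

Do the bonds change together or one after the other? Take them one at a time. C2-C9 is half changed at 24% of the stretch of the path in which the bonds change, C2-C5 is half changed at 51% of that stretch, and C9-O1 is half changed at 79% of that stretch. Along the path C2-C9 changes before C2-C5, and along the path C2-C5 changes before C9-O1. As for the sequence of C2-C9 and C9-O1, the blind forecast that C2-C9 would change before C9-O1 along the path holds: along the path C2-C9 changes before C9-O1. The forecast that the path would run in one stage holds: the path runs in one stage.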